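Student: How high is the barrier when `C=COCOC` gives off formaldehyde in a single step, and what does the transition state look like?

Let us begin where a forecaster began, with nothing but the drawn structures. The forecaster pictured the methoxy oxygen passing from the acetal carbon to the vinylic carbon inside a small ring of reacting atoms. It reasoned that a shift of this kind through so small a ring would be costly on orbital grounds. The forecaster thought that the heteroatoms would polarise the transition state, and that this separation of charge would bring the cost down compared with an all-carbon case. It reasoned further that the gas phase would offer nothing to steady such charges, so the barrier should stay high all the same. For the geometry, the forecaster argued that the two sides of the reaction should lie close in energy, so the transition state was expected to be central. The forecaster expected both bonds to the migrating oxygen to be strongly stretched there, and it thought that the forming one would be slightly the longer of the two, since the vinylic carbon would be approached from above its plane.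

Now to the structures and then the calculation. Written with labels, the step is `C=[CH:9][O:7][CH2:6][O:5]C>>[O:7]=[CH2:6].C=[CH:9][O:5]C`. The bond C9-O5 forms, while C9-O7 breaks and C6-O5 breaks. The products are `[CH2:6]=[O:7]` and `C=[CH:9][O:5]C`. The atoms C9, O7, C6 and O5 form a ring of four atoms at the transition state.

Take the new bond to begin with. The optimised saddle point has a C9-O5 distance of 1.67 Å at the transition state. On this length, the forecast of 2.05 Å for C9-O5 was 0.38 Å too long. The acetal bond that the same oxygen gives up starts from a C6-O5 distance of 1.38 Å at the reactant end of the path, and the saddle point shows a C6-O5 distance of 1.55 Å at the transition state. The forecast of 2.00 Å for C6-O5 was 0.45 Å too long. The third bond of the ring, the old vinyl ether link, has a C9-O7 distance of 1.84 Å.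

How far has each bond come? A word on the measure is needed: bond orders are Wiberg bond orders in the IAO basis and charges are IAO charges, at B3LYP-D3(BJ)/def2-SVP. By that measure C9-O5 has made 56% of its change in bond order at the transition state, and C9-O7 has made 58% of its change in bond order. For the acetal bond, C6-O5 has made 29% of its change in bond order. Over the ring as a whole, on average the three forming and breaking bonds stand at 48% of their change in bond order. As to where the saddle point lies on the path, the blind forecast that the transition state would be central holds: the saddle point is central.

That leaves your question about the height. The convention comes before the number: unless something else is named, an energy here is an electronic energy at ωB97M-V/def2-TZVP on geometries from B3LYP-D3(BJ)/def2-SVP in the gas phase, and a barrier is counted from the minimum at the reactant end of the path. The climb to the four-membered ring comes out as a 69.8 kcal/mol barrier in electronic energy above the minimum at the reactant end of the path at ωB97M-V/def2-TZVP//B3LYP-D3(BJ)/def2-SVP in the gas phase. Against that value, the blind forecast of 48.0 kcal/mol for the barrier in electronic energy above the minimum at the reactant end of the path at ωB97M-V/def2-TZVP//B3LYP-D3(BJ)/def2-SVP in the gas phase was 21.8 kcal/mol too low.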